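The forecaster thought of a retro-ene fragmentation on first seeing the structures. We put them on the board: `[H]/N=[C:6](/[CH:8]=[C:9](\C)C(=C)C)[CH2:4][NH2:3]>>[NH:3]=[CH2:4].C=C(C)[CH:9](C)[CH:8]=[C:6]=N`.

Let us read the left side slowly. C6 carries the imino group and is bonded to the methylene carbon C4, which bears the amino nitrogen N3. On its other side C6 is bonded to C8, and C8 is doubly bonded to C9, which carries a methyl group and an isopropenyl group. On the right side we have two molecules, `[CH2:4]=[NH:3]` and `C=C(C)[CH:9](C)[CH:8]=[C:6]=N`. Going across the arrow, N3-H3 breaks, C9-H3 forms and C4-C6 breaks. C4-N3 rises to a double bond, C6-C8 rises to a double bond, and C9-C8 drops to a single bond. The reacting atoms H3, N3, C4, C6, C8 and C9 form a ring of six at the transition state.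

Now we follow the forecaster's reasoning on the cost. The forecaster reasoned that the fragmentation would be costly in electronic energy. It reasoned that the sigma bond C4-C6 and the bond N3-H3 would both have to stretch before the new pi bonds could form. The forecaster judged the ketenimine to be a high-energy unit. It expected the methyl and isopropenyl groups on C9 to keep the new bond to H3 from forming cheaply. The isopropenyl group should help a little by conjugation, and the imino nitrogen should stabilise the ketenimine. The forecaster concluded that the costs would outweigh these helps.

We stay with the forecaster for the geometry of the moving hydrogen. The forecaster pictured H3 between N3 and C9 with both partial bonds clearly longer than normal. It expected the forming bond to be the longer of the two. It reasoned that breaking and forming would be balanced and that H3 would stand near the midpoint of its transfer. That should put the transition state centrally between reactant and products.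

Now we turn to the calculation. What follows is electronic energy at B3LYP-D3(BJ)/def2-SVP in the gas phase wherever nothing else is named, with each barrier counted from the minimum at the reactant end of the path. How high is the climb? For this step the calculation gives a 58.5 kcal/mol barrier in electronic energy above the minimum at the reactant end of the path at B3LYP-D3(BJ)/def2-SVP in the gas phase. The blind forecast of 42.0 kcal/mol for the barrier in electronic energy above the minimum at the reactant end of the path at B3LYP-D3(BJ)/def2-SVP in the gas phase was 16.5 kcal/mol too low. Beside the barrier we write a reaction energy in electronic energy between the minima at the two ends of the path at B3LYP-D3(BJ)/def2-SVP in the gas phase that comes to 33.6 kcal/mol.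

Next, the hydrogen in transit. On the nitrogen side the optimised structures have N3-H3 measuring 1.02 Å at the reactant end of the path and N3-H3 measuring 1.27 Å at the transition state. The forecast of 1.30 Å for N3-H3 was 0.03 Å too long, which counts as a hit. On the carbon side the computed structures have C9-H3 measuring 1.11 Å at the product end of the path and C9-H3 measuring 1.39 Å at the transition state. The forecast of 1.45 Å for C9-H3 was 0.06 Å too long, which counts as a hit. The carbon-carbon bond between the two fragments shows C4-C6 measuring 1.53 Å at the reactant end of the path and C4-C6 measuring 2.38 Å at the transition state.

Lengths alone leave us short of a view of the electrons, so we add two further measures. By bond order is meant the Wiberg bond order in the IAO basis, by charge the IAO charge. The saddle point carries N3-H3 with a bond order of 0.49 at the transition state, C9-H3 with a bond order of 0.39 and C4-C6 with a bond order of 0.24. The heavy-atom skeleton around them has C4-N3 with a bond order of 1.53, C6-C8 with a bond order of 1.51 and C9-C8 with a bond order of 1.22. On the charges, N3 carries -0.53 e on N3 at the reactant end of the path and -0.41 e on N3 at the transition state. At the other end of the transfer, C9 carries 0.06 e on C9 at the reactant end of the path and -0.08 e on C9 at the transition state.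

How far has each bond come? N3-H3 has covered 48% of the way to its product bond order. C9-H3 has covered 43% of the way to its product bond order. C4-C6 has covered 75% of the way to its product bond order. At the transition state, N3-H3 and C9-H3 are about equally far along. At the transition state, C9-H3 is less advanced than C4-C6, and at the transition state, N3-H3 is less advanced than C4-C6. Along the path the bonds change in one stage. On average the three forming and breaking bonds stand at 55% of their change in bond order at the transition state. As for the position of the saddle point, the blind forecast that the transition state would be central holds: the transition state is central.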